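The molecule as drawn is a hydrazine whose substituted nitrogen is bonded to a methylene group, and that methylene sits next to a quaternary carbon with two methyl groups and a methoxy group. In the product the methoxy oxygen and the hydrazine nitrogen have changed places on these two carbons: `C[O:9][C:7](C)(C)[CH2:4][NH:8]N>>C[O:9][CH2:4][C:7](C)(C)[NH:8]N`. C7-N8 and C4-O9 form, C7-O9 and C4-N8 break, and the four reacting atoms make a ring of four atoms at the transition state.

In e, and in the order reactant end of the path, transition state, product end, the labelled atoms bear these IAO charges, at B3LYP-D3(BJ)/def2-SVP: C7 0.24, 0.23, 0.14; O9 -0.40, -0.76, -0.38; C4 -0.15, -0.08, -0.03; N8 -0.31, -0.17, -0.32.

O9 is the methoxy oxygen, which keeps its methyl group throughout, and N8 is the hydrazine nitrogen that carries the terminal amino group. In the calculation, O9 is more negative at the transition state than at either end of the path: by 0.36 e than at the reactant end, by 0.38 e than at the product end; N8 is more positive at the transition state than at either end of the path: by 0.14 e than at the reactant end, by 0.15 e than at the product end.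

Summed without regard to sign, the charge on the labelled atoms is larger at the transition state than at either end of the path.

Bond by bond, the Wiberg order (IAO basis, at B3LYP-D3(BJ)/def2-SVP) at the reactant end of the path, the transition state, the product end: C7-N8 0.02, 0.62, 0.97; C4-O9 0.03, 0.12, 0.97; C7-O9 0.93, 0.09, 0.01; C4-N8 1.02, 0.76, 0.02.

C7-O9 joins the methoxy oxygen to the quaternary carbon, and C4-O9 joins the same oxygen to the methylene carbon. As computed, at the transition state C7-O9, which breaks, has gone through 91% of its change in bond order, the most among the bonds that form or break, and C4-O9, which forms, through 10%, the least.

A synchronicity of 1 would mean that the bonds that form or break (C7-N8, C4-O9, C7-O9 and C4-N8) have all gone through the same share of their change in bond order at the transition state; it is 0.58.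

Reactant end of the path, transition state, product end: in that order, the sum of the Wiberg orders of the changing bonds that end at one atom: O9 (C4-O9 and C7-O9): 0.96, 0.21, 0.98, the transition state's the lowest of the three; N8 (C7-N8 and C4-N8): 1.04, 1.38, 0.99, the transition state's the highest of the three.

Where a labelled atom with two or more changing bonds is more negative at the transition state than at either end of the path, the sum of these bonds' orders is lowest at the transition state, by 0.10 or more against both ends, in 95 of every 100 such atoms in the steps computed for this set as this one was, neither lowest nor highest by that much in 5, and highest in 0; O9 belongs to the 95 with the lowest sum at the transition state.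

For this exchange of the methoxy group and the hydrazine nitrogen between the two neighbouring carbons, the calculation gives a barrier in electronic energy above the minimum at the reactant end of the path at ωB97M-V/def2-TZVP//B3LYP-D3(BJ)/def2-SVP in the gas phase that comes to 79.7 kcal/mol.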